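`Fc1ccc([B:4](c2ccc(F)cc2)[CH2:8][C:7]#[N:6])cc1`

Boron B4 carries two para-fluorophenyl rings and a methylene carbon, C8. Next to C8 stands C7, the carbon of the cyano group, and C7 is triply bonded to N6. The step as drawn is `Fc1ccc([B:4](c2ccc(F)cc2)[CH2:8][C:7]#[N:6])cc1>>Fc1ccc([B:4](c2ccc(F)cc2)[N:6]=[C:7]=[CH2:8])cc1`. B4-N6 forms and B4-C8 breaks. In the drawn product C7 is doubly bonded to both C8 and N6, and N6 sits on boron. The step drawn here, read from left to right, is a 1,3 shift of boron from carbon to nitrogen in alpha-boryl nitriles.

What should happen on the way, judged from the structures alone? The forecaster expected one stage with no intermediate, passing through a single cyclic transition state that would hold B4, C8, C7 and N6. It reasoned that the lone pair on N6 should lean toward the empty orbital on B4 while B4-C8 would still be largely intact. The forecaster concluded that B4-N6 would change before B4-C8. The forecaster argued that bending the cyano group would be the main cost of the climb, and that the new bond would repay part of that cost. It assumed that reactant and product would be of comparable stability, and it expected the transition state to sit near the middle of the path.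

Two conventions apply from here on. Unless something else is named, an energy here is an electronic energy at B3LYP-D3(BJ)/def2-SVP in the gas phase and a barrier is counted from the minimum at the reactant end of the path. By bond order is meant the Wiberg bond order in the IAO basis, by charge the IAO charge.

The atoms to look at on the path are B4, N6 and C8. At 1% of the stretch of the path in which the bonds change, the electronic energy at B3LYP-D3(BJ)/def2-SVP in the gas phase is 11.3 kcal/mol above the minimum at the reactant end of the path, with B4-N6 at 2.74 Å (bond order 0.09), B4-C8 at 1.61 Å (0.88).

Where does the transition state lie? The transition state is reached at 47% of the stretch of the path in which the bonds change. As for its position between the two ends, the blind forecast that the transition state would be central holds: the two forming and breaking bonds have made 52% of their change in bond order at the transition state, on average: by that measure (under 40% early, over 60% late) it is central; where it lies on the way, in per cent of the stretch, is another measure.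

How high is the transition state? The calculation offers a 28.1 kcal/mol barrier in electronic energy above the minimum at the reactant end of the path at ωB97M-V/def2-TZVP//B3LYP-D3(BJ)/def2-SVP in the gas phase. On the path itself the climb comes out as a 29.4 kcal/mol barrier in electronic energy above the minimum at the reactant end of the path at B3LYP-D3(BJ)/def2-SVP in the gas phase. The blind forecast of 25.0 kcal/mol for the barrier in electronic energy above the minimum at the reactant end of the path at B3LYP-D3(BJ)/def2-SVP in the gas phase proved 4.4 kcal/mol too low.

Do B4-N6 and B4-C8 change together or one after the other? B4-N6 has made half of its change by 50% of the stretch of the path in which the bonds change; B4-C8 has made half of its change by 44% of that stretch. The blind forecast that B4-N6 would change before B4-C8 along the path has the numbers leaning against it: they put B4-C8 ahead, though not by enough on every measure for a firm call.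

How many stages does the path have? The forecast that the path would run in one stage holds: the path has a single stage.

How does B4 stand between N6 and C8 further along the path? At 74% of the stretch of the path in which the bonds change, the electronic energy at B3LYP-D3(BJ)/def2-SVP in the gas phase is 20.4 kcal/mol above the minimum at the reactant end of the path, with B4-N6 at 1.53 Å (bond order 0.87), B4-C8 at 2.71 Å (0.11). At 74% of that stretch the path is not yet at its end: the energy there lies 27.4 kcal/mol above the minimum at the product end of the path. The calculation gives a reaction energy of -7.0 kcal/mol in electronic energy between the minima at the two ends of the path at B3LYP-D3(BJ)/def2-SVP in the gas phase.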